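What do people mean by "the barrier" of a step, when one saddle point can be quoted as several numbers?

Let us start with the bonds, in a concrete step, `Br[C:8]([CH:6]=[CH2:5])=[CH2:4].CCC(=O)/[CH:7]=[CH:2]/C>>CCC(=O)[C@@H:7]1[CH2:4][C:8](Br)=[CH:6][CH2:5][C@H:2]1C`: C5-C2 forms and C4-C7 forms. C2-C7 drops to a single bond, C5-C6 drops to a single bond, C8-C4 drops to a single bond, and C6-C8 rises to a double bond. The ring that results has six atoms, C7, C4, C8, C6, C5 and C2, with the bromine on C8, the propanoyl group on C7 and the methyl group on C2. The step drawn here, read from left to right, is a Diels-Alder reaction. The transition state we are talking about is exo, with the propanoyl carbonyl group s-cis to the reacting C2-C7 double bond.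

Now your question takes shape. How high does that saddle point lie, and above what? Does the figure stay the same when the method changes, or when a continuum medium surrounds the molecules?

Before any figure, we fix a convention: unless the sentence names something else, read every energy as electronic energy at ωB97M-V/def2-TZVP on geometries from B3LYP-D3(BJ)/def2-SVP in the gas phase and every barrier as measured from the separated molecules. Counted that way, the step has an 18.6 kcal/mol barrier in electronic energy above the separated molecules at ωB97M-V/def2-TZVP//B3LYP-D3(BJ)/def2-SVP in the gas phase.

That figure starts from two molecules apart. Is there another place to start the count? From the complex, the step has a 21.8 kcal/mol barrier in electronic energy above the complex of the two partners at ωB97M-V/def2-TZVP//B3LYP-D3(BJ)/def2-SVP in the gas phase. How far apart do the two starting points lie with the method that made the geometries? Counted from the complex of the two partners the barrier in electronic energy at B3LYP-D3(BJ)/def2-SVP in the gas phase is 4.4 kcal/mol higher than counted from the separated molecules. Keep basis-set superposition in mind: with a double-zeta basis, partners that sit close use each other's basis functions, so the complex and the saddle point both come out a few kcal/mol too low relative to the separated molecules.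

Now hold the geometries still and change only the method. Side by side, the barrier in electronic energy above the separated molecules in the gas phase, always with the saddle point and the minima on both sides as optimised at B3LYP-D3(BJ)/def2-SVP, comes to 12.4 kcal/mol at B3LYP-D3(BJ)/def2-SVP, 15.5 kcal/mol at B3LYP-D3(BJ)/def2-TZVP, 14.5 kcal/mol at M06-2X/6-31G(d), 17.8 kcal/mol at M06-2X/def2-TZVP and 18.6 kcal/mol at ωB97M-V/def2-TZVP. Each figure can also be read against the method that made the geometries. In electronic energy in the gas phase, the change from B3LYP-D3(BJ)/def2-SVP to B3LYP-D3(BJ)/def2-TZVP//B3LYP-D3(BJ)/def2-SVP raises the barrier, counted from the separated molecules, by 3.1 kcal/mol. Next, in electronic energy in the gas phase, the change from B3LYP-D3(BJ)/def2-SVP to M06-2X/6-31G(d)//B3LYP-D3(BJ)/def2-SVP raises the barrier, counted from the separated molecules, by 2.1 kcal/mol. And in electronic energy in the gas phase, the change from B3LYP-D3(BJ)/def2-SVP to M06-2X/def2-TZVP//B3LYP-D3(BJ)/def2-SVP raises the barrier, counted from the separated molecules, by 5.4 kcal/mol.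

The medium comes last. With the first model, the barrier, counted from the separated molecules, rises by 1.2 kcal/mol on the way from the gas phase into a conductor-like polarizable continuum model of acetonitrile, at B3LYP-D3(BJ)/def2-SVP, in electronic energy. With the second, the barrier, counted from the separated molecules, moves by 1.0 kcal/mol on the way from the gas phase into the SMD (solvation model based on density) continuum model of acetonitrile, at B3LYP-D3(BJ)/def2-SVP, in electronic energy: the two values count as about the same. For toluene, the barrier, counted from the separated molecules, moves by 0.7 kcal/mol on the way from the gas phase into a conductor-like polarizable continuum model of toluene, at B3LYP-D3(BJ)/def2-SVP, in electronic energy: the two values count as about the same. With its second model, the barrier, counted from the separated molecules, moves by 0.8 kcal/mol on the way from the gas phase into the SMD (solvation model based on density) continuum model of toluene, at B3LYP-D3(BJ)/def2-SVP, in electronic energy: the two values count as about the same.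

Where does the step lead, once the ring is closed? The step has a reaction energy of -38.0 kcal/mol in electronic energy between the minima at the two ends of the path at B3LYP-D3(BJ)/def2-SVP in the gas phase. The path shows a reaction energy of -41.4 kcal/mol in electronic energy between the minima at the two ends of the path at ωB97M-V/def2-TZVP//B3LYP-D3(BJ)/def2-SVP in the gas phase.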